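Which bonds have to be made and broken in `[BH3-:1][NH3+:3].c1coc([N:5]=[CH2:6])c1>>[BH2:1][NH2:3].c1coc([NH:5][CH3:6])c1`? The step drawn here, read from left to right, is a transfer of two hydrogens from an amine borane to an imine. You need two new bonds, H3-N5 and H1-C6, and you lose two, H3-N3 and B1-H1. What are the molecules on the left? One is the amine borane: B1 is bonded to N3, each of the two atoms bears three hydrogens, B1 has a formal minus charge and N3 a formal plus charge. The other is the imine: a furan ring, five-membered with one oxygen, carries N5 on the carbon next to that oxygen, and N5 is double-bonded to C6, a methylene end. And on the right? H3 passes from N3 to N5, and H1 passes from B1 to C6. C6-N5 drops to a single bond. N5 now bears one hydrogen and C6 three, which makes this molecule an amine with a methyl group on N5. In the other product, B1 and N3 are left with two hydrogens each and carry no formal charge.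

All energies are electronic energies in the gas phase; by reaction energy is meant the difference between the separate, relaxed molecules of the two sides; both levels are run on one set of geometries, from B3LYP-D3(BJ)/def2-SVP. The reaction energy of this step is -33.4 kcal/mol at M06-2X/def2-TZVP, -32.8 kcal/mol at ωB97M-V/def2-TZVP; the shift is +0.6 kcal/mol. Within the class, over 127 counted steps, the shift has its median at +1.2 kcal/mol; +0.8 kcal/mol to +1.6 kcal/mol holds eight of ten; this step, one of those counted, lies under that span. On a further step of the class, the estimate of the reaction energy at ωB97M-V/def2-TZVP is the value at M06-2X/def2-TZVP plus 1.2 kcal/mol, usually to within 0.4 kcal/mol (how far the span above reaches from its median); it is the shift's spread that the margin measures: how near either level comes to the true value is another matter. Applied to this step, the rule turns -33.4 kcal/mol into -32.2 kcal/mol (plus 1.2 kcal/mol); at ωB97M-V/def2-TZVP the calculation gives -32.8 kcal/mol, 0.6 kcal/mol away, outside the margin.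

How often such an estimate holds was counted on some computed cases of the class; for further cases it may hold less often.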